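The bonds to make and break stand in `C[N+:8](C)([O-:2])[C@H:4]1CC[CH2:7]1>>C[N:8](C)[OH:2].C1C[CH:7]=[CH:4]1`. H7-O2 forms. H7-C7 breaks, and C4-N8 breaks as well. C7-C4 rises to a double bond in the same step. That makes two bonds broken, one formed and one changed in order, with one molecule on the left and two on the right.

Which atoms hold these bonds in the starting structure? `C[N+:8](C)([O-:2])[CH:4]1CC[CH2:7]1` is an amine oxide on a four-membered carbon ring. N8 holds two methyl groups, O2 and C4, four bonds in all, and it bears the formal positive charge. O2 is bound to N8 alone and bears the formal negative charge. C4 is a ring carbon with one hydrogen. C7 is its ring neighbour, and H7 is one of the two hydrogens on C7. The other two ring atoms are methylene carbons, and their bonds stand outside the list of changes.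

Where does the hydrogen go? The reactant side holds one molecule, so the new partner of H7 is an atom of that same molecule. The atoms O2, N8, C4 and C7 form a chain, and H7 starts on one end of it and finishes on the other.

What comes out? The loss of C4-N8 cuts the molecule in two. N8 keeps its two methyl groups and O2, and with the former H7 on O2 this piece is `C[N:8](C)[OH:2]`, a neutral hydroxylamine. The ring keeps all four of its atoms. C4 has parted with N8, C7 has parted with H7, and the ring with its new double bond is `C1=CCC1`, a cyclobutene.

How high is the barrier to these changes?

Each number in a solvent rests on single points at the gas-phase geometries, in electronic energy at B3LYP-D3(BJ)/def2-SVP, and is set against the gas phase; the barrier is counted from the minimum at the reactant end of the path; up to 0.5 kcal/mol counts as about the same. For this step the calculation finds a barrier of 26.1 kcal/mol in the gas phase.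

In the conductor-like model acetonitrile raises the barrier by 5.2 kcal/mol and toluene raises it by 2.8 kcal/mol. In SMD acetonitrile raises the barrier by 3.6 kcal/mol and toluene raises it by 1.3 kcal/mol. For acetonitrile SMD leaves the barrier 1.6 kcal/mol below the conductor-like model's, the larger of the two gaps between the models.

As drawn, the formal charges of the reactant stand on N8 and O2, and both products are neutral. The charges are IAO charges. The named atoms are O2, the oxygen on nitrogen; N8, that nitrogen; C4, the ring carbon bound to it; C7, the ring neighbour of C4; and H7, the hydrogen on C7: H7-O2 forms, H7-C7 and C4-N8 break, and C7-C4 rises to a double bond. At the transition state the named atoms bear 0.23 e less charge, signs aside, than at the reactant end of the path. Of every 100 steps computed alike whose named atoms bear over 0.10 e less charge, signs aside, at the transition state, acetonitrile in the conductor-like model lowers the barrier in 31, leaves it about the same in 36 and raises it in 33: this step is one of the 33 with the higher barrier; in SMD acetonitrile raises this step's barrier. With the geometries unchanged, a better level, ωB97M-V/def2-TZVP, gives this step a gas-phase barrier of 34.6 kcal/mol.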